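Question: which of the two ways of adding `[O-][N+]#Cc1ccc(F)cc1` to `C=C(C)C(F)(F)F` has the lower barrier, and by how much?

In `Fc1ccc([C:7]#[N+:6][O-:1])cc1` the carbon end C7 carries the fluorophenyl ring and is bonded to N6, while the oxygen end O1 is bonded to N6 and has no other neighbour. O1 bears a formal negative charge and N6 a formal positive one. In `C[C:5](C(F)(F)F)=[CH2:9]` the double bond joins C9, a methylene end, to C5, which carries a methyl group and a trifluoromethyl group. C7 and O1 must each find a partner among C9 and C5, and there are two ways of pairing them.

Two bonds form on each path. On the substituted carbon at oxygen path, `Fc1ccc([C:7]#[N+:6][O-:1])cc1.C[C:5](C(F)(F)F)=[CH2:9]>>C[C@@:5]1(C(F)(F)F)[O:1][N:6]=[C:7](c2ccc(F)cc2)[CH2:9]1`, the new bonds are C7-C9 and O1-C5. On the substituted carbon at carbon path, `Fc1ccc([C:7]#[N+:6][O-:1])cc1.C[C:5](C(F)(F)F)=[CH2:9]>>C[C@@:5]1(C(F)(F)F)[C:7](c2ccc(F)cc2)=[N:6][O:1][CH2:9]1`, they are C7-C5 and O1-C9. On both paths C5-C9 drops to a single bond and C7-N6 drops to a double bond. Both products are rings of five atoms. They differ in the place of the two groups from the alkene: in `C[C@:5]1(C(F)(F)F)[CH2:9][C:7](c2ccc(F)cc2)=[N:6][O:1]1` the methyl and trifluoromethyl groups stand on the ring carbon bonded to O1, and in `C[C@:5]1(C(F)(F)F)[CH2:9][O:1][N:6]=[C:7]1c1ccc(F)cc1` they stand on the ring carbon bonded to C7.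

From these structures the forecaster reasoned that the bond from C7 would be the sensitive one. The forecaster argued that pairing C7 with C5 would force the aryl ring against the trifluoromethyl group and would distort both partners. In the forecaster's view the small oxygen end O1 would tolerate a substituted carbon much better. It reasoned that the trifluoromethyl group would polarize the alkene and would leave C9 as the natural partner for C7, an argument that is probably mistaken, since that group's pull should make C9 more electrophilic and so better suited to the nucleophilic oxygen end O1. The forecaster expected that the substituted carbon at oxygen path would have the lower barrier, and it guessed a figure for the gap between the two barriers.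

Barriers are counted from the separated molecules; unless something else is named they are given in electronic energy, in the gas phase, at ωB97M-V/def2-TZVP//B3LYP-D3(BJ)/def2-SVP. The blind forecast that the substituted carbon at oxygen path would have the lower barrier holds: the barrier in electronic energy above the separated molecules at ωB97M-V/def2-TZVP//B3LYP-D3(BJ)/def2-SVP in the gas phase on the substituted carbon at carbon path, 14.4 kcal/mol, is higher than that on the substituted carbon at oxygen path, 12.7 kcal/mol. As for the size of the gap, the blind forecast of 4.0 kcal/mol for the gap by which the substituted carbon at oxygen path would lie below the other, both barriers taken in electronic energy above the separated molecules at ωB97M-V/def2-TZVP//B3LYP-D3(BJ)/def2-SVP in the gas phase, came out 2.3 kcal/mol too large.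

The next matter is the two transition states, in each of which the reacting atoms form a ring of five atoms. By bond order is meant the Wiberg bond order in the IAO basis, by charge the IAO charge, at B3LYP-D3(BJ)/def2-SVP. The transition state is early in both paths. Of the two new bonds on the one path, C7-C9 stands at 30% of its change in bond order at the transition state of the substituted carbon at oxygen path, and O1-C5 stands at 21% of its change in bond order. On the other path, C7-C5 stands at 29% of its change in bond order at the transition state of the substituted carbon at carbon path, and O1-C9 stands at 31% of its change in bond order. O1-C9 and C7-C5 are about equally far along at the transition state of the substituted carbon at carbon path.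

How is charge spread over the two alkene carbons at these saddle points? The alkene carbons show -0.30 e on C9 at the transition state of the substituted carbon at oxygen path and 0.00 e on C5. On the other path they show -0.22 e on C9 at the transition state of the substituted carbon at carbon path and -0.08 e on C5. Turning to the carbon and oxygen ends of `[O-:1][N+:6]#[C:7]c1ccc(F)cc1`, the two paths are about the same in the charge on C7 and the charge on O1, all at the transition state.

The answer to the question can now be stated. Between the two saddle points, the barrier in electronic energy above the separated molecules at ωB97M-V/def2-TZVP//B3LYP-D3(BJ)/def2-SVP in the gas phase of the substituted carbon at carbon path lies 1.7 kcal/mol above that of the substituted carbon at oxygen path. The substituted carbon at oxygen path is favoured over the substituted carbon at carbon path, of the paths computed.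

The two rings themselves remain to be compared. For these products, the reaction energy in electronic energy between the separate, relaxed molecules of the two sides at ωB97M-V/def2-TZVP//B3LYP-D3(BJ)/def2-SVP in the gas phase on the substituted carbon at carbon path, -45.4 kcal/mol, is higher than that on the substituted carbon at oxygen path, -52.0 kcal/mol. For the two saddle points once more, the barrier in electronic energy above the separated molecules at B3LYP-D3(BJ)/def2-SVP in the gas phase on the substituted carbon at carbon path, 10.0 kcal/mol, is higher than that on the substituted carbon at oxygen path, 7.9 kcal/mol.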